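I start with what is drawn. One partner is `[CH:5]#[N+:9][CH2-:7]`: three heavy atoms in a row, C5 with one hydrogen, N9 in the middle with the formal positive charge, C7 as a methylene end with the formal negative charge. The other partner is `COC[C:8]#[C:2]C`, an alkyne. C2 bears a methyl group. C8 bears a methoxymethyl group. Neither alkyne carbon has a hydrogen.

Now the product, `COC[C:8]1=[C:2](C)[CH2:7][N:9]=[CH:5]1`. It is a five-membered ring. I read round it: C8, C2, C7, N9, C5, back to C8. So C5-C8 forms and C7-C2 forms. C8-C2 drops to a double bond, and so does C5-N9. The methyl group stays on C2 and the methoxymethyl group stays on C8. The formal charges are gone.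

The saddle point and the minima on both sides of it were optimised at B3LYP-D3(BJ)/def2-SVP. Every other level is a single point on those structures. That leaves my questions. How high is the barrier at the geometry's own level? What does going to each of the other levels do to it?

I fix the convention before any energy: energies are given in electronic energy at B3LYP-D3(BJ)/def2-SVP in the gas phase, unless something else is named, and a barrier is counted from the complex of the two partners.

Shifts come before the barriers. I keep the name of the method and change the basis set: in electronic energy in the gas phase, the change from B3LYP-D3(BJ)/def2-SVP to B3LYP-D3(BJ)/def2-TZVP//B3LYP-D3(BJ)/def2-SVP moves the barrier, counted from the complex of the two partners, by 0.4 kcal/mol, which counts as about the same. Next level. Here in electronic energy in the gas phase, the change from B3LYP-D3(BJ)/def2-SVP to M06-2X/6-31G(d)//B3LYP-D3(BJ)/def2-SVP moves the barrier, counted from the complex of the two partners, by 0.3 kcal/mol, which counts as about the same. Then the last pair of levels, one basis set after the other. For the one, in electronic energy in the gas phase, the change from B3LYP-D3(BJ)/def2-SVP to ωB97X-D/6-311+G(d,p)//B3LYP-D3(BJ)/def2-SVP raises the barrier, counted from the complex of the two partners, by 2.2 kcal/mol. For the other, in electronic energy in the gas phase, the change from B3LYP-D3(BJ)/def2-SVP to ωB97X-D/def2-TZVP//B3LYP-D3(BJ)/def2-SVP raises the barrier, counted from the complex of the two partners, by 2.9 kcal/mol.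

Now the barriers themselves, in that order of levels: keeping the structures of the saddle point and of the minima on both sides as B3LYP-D3(BJ)/def2-SVP gave them, the barrier in electronic energy above the complex of the two partners in the gas phase is 10.8 kcal/mol at B3LYP-D3(BJ)/def2-SVP, 11.3 kcal/mol at B3LYP-D3(BJ)/def2-TZVP, 11.1 kcal/mol at M06-2X/6-31G(d), 13.0 kcal/mol at ωB97X-D/6-311+G(d,p) and 13.8 kcal/mol at ωB97X-D/def2-TZVP.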